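A: Read the drawing first: `O(C(=O)Nc1ccc(C(C)C)cc1)C[C@@H]1CN(C[C:7]#[CH:5])CCC1.C1C([N:3]=[N+:4]=[N-:6])CCCC1>>[n:6]1[n:4][n:3]([cH:5][c:7]1CN1C[C@@H](COC(Nc2ccc(cc2)C(C)C)=O)CCC1)C1CCCCC1`. On the left, the substrate has a saturated six-membered ring with one nitrogen. That nitrogen carries a methylene group, and the methylene group carries the triple bond between C7 and C5. C5 bears one hydrogen. The cyclohexyl azide has its ring on N3, with N4 in the middle of the chain and N6 at the terminus.

B: What differs on the right?

A: Two bonds form, C5-N3 and C7-N6, and the product holds a new five-membered ring. The reaction is a cycloaddition of an azide to a terminal alkyne that gives the 1,4-triazole.

B: What could someone reason from the drawing?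

A: The forecaster was given the structures, the changing bonds, the method and what was asked, and no number. The forecaster judged the alkyne to be unactivated. It thought the amine nitrogen would exert only a mild pull through the methylene group. The forecaster reasoned that neither partner would have a strong electronic push. It concluded that the main cost would be bending the azide and the alkyne. The forecaster expected attraction between the two fairly large partners in the gas phase to bring the barrier down slightly.

B: And the two new bonds?

A: The forecaster reasoned that hydrogen alone on C5 would let N3 come close. It expected C7 to meet the less strongly engaged end of the dipole. The forecaster concluded that C5-N3 would be the shorter bond and C7-N6 the longer one.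

B: Now the calculation. What are its terms?

A: OrbMol v2 (a neural network potential) supplied energies and geometries. The potential aims to copy ωB97M-V with def2-TZVPD. Geometries and energies both include a correction from a small network taught on similar steps at the potential's target DFT level. Throughout, barriers count from the isolated molecules, in gas-phase electronic energy. Between the two sides of the drawing stands a reaction energy that comes to -82.5 kcal/mol between the separated, relaxed molecules of the two sides.

B: What is the barrier?

A: The calculation arrives at a 15.1 kcal/mol barrier. The blind guess of 20.5 kcal/mol for the barrier lay 5.4 kcal/mol too high. The path was followed from one starting conformer.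

B: What do the bonds look like at the saddle point?

A: GFN2-xTB gave the Wiberg bond orders and the charges. The two new bonds show a C5-N3 bond order of 0.25 in the transition state and a C7-N6 bond order of 0.27. The bonds of the reacting units themselves come with a C5-C7 bond order of 2.59, an N3-N4 bond order of 1.49 and an N4-N6 bond order of 2.05.

B: And in distances? Give me the product picture for scale.

A: That picture has C5-N3 of length 1.35 Å at the product end and C7-N6 measuring 1.36 Å at the path's end.

B: Then the saddle point, one bond at a time.

A: The optimised structure has C5-N3 at 2.16 Å at the transition state. The guess of 2.08 Å for C5-N3 ended up 0.08 Å too short.

B: And the bond at N6?

A: Here the computed structure has C7-N6 of length 2.13 Å in the transition state. The guess of 2.22 Å for C7-N6 was 0.09 Å too long.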